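In `COc1cccc([N+:2](=[CH2:8])[CH-:1]/[CH:3]=[CH:4]/C)c1`, the nitrogen N2 carries the formal positive charge and three groups: a phenyl ring bearing a methoxy group, the methylene carbon C8, and C1, a carbon with one hydrogen and the formal negative charge. C1 is joined to C3, and C3 is double-bonded to C4. C4 bears a methyl group, and C8 bears only its two hydrogens.

Written in full, the step is `COc1cccc([N+:2](=[CH2:8])[CH-:1]/[CH:3]=[CH:4]/C)c1>>COc1cccc([N:2]2[CH2:8][C@H:4](C)[CH:3]=[CH:1]2)c1`. As drawn, from left to right, this step is a 1,5-electrocyclisation of a C-vinyl azomethine ylide.

What has to change? The product holds a five-membered ring and no formal charges. C8-C4 forms and closes that ring, and no bond breaks as drawn. C1-C3 rises to a double bond. C3-C4 drops to a single bond, and N2-C8 drops to a single bond.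

How close have the two ring-closing carbons come at the transition state? The optimised structure has a C8-C4 distance of 2.50 Å at the transition state, which stands beside a C8-C4 distance of 1.56 Å at the product end of the path.

How much of the new bond exists at that point, and what has happened along the chain of atoms? Here the bond orders are of Wiberg's kind, in the IAO basis and the charges are IAO charges, at B3LYP-D3(BJ)/def2-SVP. The saddle point has a C8-C4 bond order of 0.42 at the transition state. In the chain it has a C1-C3 bond order of 1.50, an N2-C8 bond order of 1.24 and a C3-C4 bond order of 1.43.

Where between reactant and product does this structure lie? C8-C4 has made 31% of its change in bond order, and the saddle point is early. Along the path the bonds change in one stage.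

Do the charges on the two joining carbons shift on the way to the saddle point? The calculation has C8 with a charge of -0.35 e at the reactant end of the path, and then C8 with a charge of -0.30 e at the transition state. For the other carbon, the pair is C4 with a charge of -0.18 e at the reactant end of the path and C4 with a charge of -0.15 e at the transition state.

How high is the barrier? For the energies, unless the sentence names something else, read every energy as electronic energy at ωB97M-V/def2-TZVP on geometries from B3LYP-D3(BJ)/def2-SVP in the gas phase and every barrier as measured from the minimum at the reactant end of the path. Reaching the saddle point takes an 8.0 kcal/mol barrier at ωB97M-V/def2-TZVP//B3LYP-D3(BJ)/def2-SVP in the gas phase, in electronic energy, above the minimum at the reactant end of the path.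

Does a continuum model of acetonitrile change that picture? The barrier, counted from the reactant at its lowest located minimum, moves by 0.7 kcal/mol on the way from the gas phase into the SMD (solvation model based on density) continuum model of acetonitrile, at B3LYP-D3(BJ)/def2-SVP, in electronic energy: the two values count as about the same.

Where does the step end? With the ring closed, the calculation arrives at a -48.8 kcal/mol reaction energy at ωB97M-V/def2-TZVP//B3LYP-D3(BJ)/def2-SVP in the gas phase, in electronic energy, between the minima at the two ends of the path.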